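Which bonds does the step `C[C:1]#[N+:10][N-:7]/[CH:9]=[C:4](/C1OCCO1)[CH3:6]>>C/[CH:1]=[N:10]/[N:7]=[CH:9]\[C:4](C1OCCO1)=[CH2:6]` make and break, and what stands on each side of it?

The bond H6-C1 has to be made, and the bond H6-C6 has to be broken. The step drawn here, read from left to right, is a [1,6] shift of hydrogen from a methyl group, cis to the dipole on the far carbon of the vinyl group, to the nitrile carbon of an N-vinyl nitrile imine, giving an azine. This shift is one of two rival steps of this nitrile imine, and this calculation does not show it to beat the other, ring closure to a 4H-pyrazole.

The reactant `C[C:1]#[N+:10][N-:7]/[CH:9]=[C:4](\[CH3:6])C1OCCO1` is drawn with a formal plus charge on N10, a formal minus charge on N7 and a triple bond N10-C1. C1 bears a methyl group, and N7 bears the vinyl group, whose double bond joins C9 to C4. C4 bears the methyl group that holds C6 and H6, and also a dioxolane ring, attached through the ring carbon between the two oxygen atoms. The product `[CH2:6]=[C:4](/[CH:9]=[N:7]\[N:10]=[CH:1]\C)C1OCCO1` is drawn with no formal charge on any atom. In it, C1 holds the former H6 beside its methyl group, and C6 has become a methylene end. N10-C1 drops from a triple to a double bond. C9-N7 rises to a double bond. C4-C9 drops to a single bond. C6-C4 rises to a double bond.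

The level is B3LYP-D3(BJ)/def2-SVP in the gas phase, for geometries and harmonic frequencies too; the class is one in which one molecule becomes another; for both reaction energies the reactant side's energy is taken off the product side's: a difference between the reactant and the product, each at its lowest located minimum; the free energies refer to 298.15 K and to ideal gases at 1 atm each; by the entropy term is meant minus the temperature times the step's change of entropy: plus where entropy falls, minus where it rises. A correction of +2.6 kcal/mol leads from this step's reaction energy of -18.0 kcal/mol in electronic energy to -15.4 kcal/mol in free energy. Of this correction +0.2 kcal/mol is zero-point energy and thermal enthalpy and +2.4 kcal/mol the entropy term. Whatever the class, over 17,607 computed steps in which one molecule becomes another, the largest with 26 non-hydrogen atoms, the median correction is +0.1 kcal/mol, four in five from -1.6 kcal/mol to +3.1 kcal/mol; where no class is known, the rule by the count of molecules adds nothing to the electronic reaction energy; keep a margin of 3.0 kcal/mol. Within the class, over 99 counted steps, the correction has its median at +1.4 kcal/mol; +0.6 kcal/mol to +2.5 kcal/mol holds four of five; this step lies over that range. With the class known, add 1.4 kcal/mol to a further step's electronic reaction energy to get the one in free energy, with a margin of 1.1 kcal/mol, which is that range's greatest distance from the median and holds at least four in five of the counted corrections; a margin here is on the correction alone, not on the reaction energy's own accuracy; a class whose margin is over half of its median (1.1 kcal/mol on 1.4 kcal/mol) settles the correction's sign in four cases of five and leaves its size between +0.6 kcal/mol and +2.5 kcal/mol: the sign carries over, the amount does not. On this step the rule by the count of molecules adds nothing: -18.0 kcal/mol against -15.4 kcal/mol computed, 2.6 kcal/mol apart, inside the count's margin of 3.0 kcal/mol. By the class's rule the estimate is -18.0 kcal/mol plus 1.4 kcal/mol, or -16.6 kcal/mol: a gap of 1.2 kcal/mol to the computed -15.4 kcal/mol, outside that rule's margin of 1.1 kcal/mol; the nearer estimate is the class's.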